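What can be read off the drawing before anything is computed? `COC(=O)[CH:2]=[N+:6]=[N-:8]` carries an ester group on C2, the carbon end of the diazo unit, and the unit runs on through N6 to the terminal nitrogen N8. `C[C:5]#[C:4]c1ccco1` is an alkyne with two different ends: C5 bears a methyl group and C4 bears a furan ring. Either alkyne carbon can meet either end of the diazo unit, so two orientations are open.

Which bonds must be made in each? In path 2, drawn as `COC(=O)[CH:2]=[N+:6]=[N-:8].C[C:5]#[C:4]c1ccco1>>COC(=O)[C@H:2]1[N:6]=[N:8][C:5](C)=[C:4]1c1ccco1`, C2-C4 forms and N8-C5 forms. In path 1, drawn as `COC(=O)[CH:2]=[N+:6]=[N-:8].C[C:5]#[C:4]c1ccco1>>COC(=O)[C@@H:2]1[N:6]=[N:8][C:4](c2ccco2)=[C:5]1C`, C2-C5 forms and N8-C4 forms. Both drawn products hold a five-membered ring of C2, N6, N8, C4 and C5, and in both C2-N6 drops to a single bond and C4-C5 drops from a triple to a double bond. In the ring from path 2, the furan-bearing C4 is bonded to C2 and the methyl-bearing C5 to N8. In the ring from path 1, the furan-bearing C4 is bonded to N8 and the methyl-bearing C5 to C2.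

Can the structures alone choose between these? The forecaster reasoned that C2 would seek the alkyne carbon remote from the furan ring, where the accepting orbital would have its larger lobe. It thought that bonding C2 to C5 would leave developing charge on C4, within reach of the furan ring. The forecaster argued that the ester group would meet a methyl group on that route and the planar furan ring on the other. It reasoned that path 2 would also ask the weaker end N8 to bond to the methyl-bearing C5. The forecaster expected that path 1 would have the lower barrier.

Unless something else is named, an energy here is an electronic energy at ωB97M-V/def2-TZVP on geometries from B3LYP-D3(BJ)/def2-SVP in the gas phase and a barrier is counted from the separated molecules. On the two barriers, the blind forecast that path 1 would have the lower barrier does not hold: the barrier in electronic energy above the separated molecules at ωB97M-V/def2-TZVP//B3LYP-D3(BJ)/def2-SVP in the gas phase on path 2, 19.8 kcal/mol, and that on path 1, 20.7 kcal/mol, are about the same.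

How wide is the gap between the paths? The barrier in electronic energy above the separated molecules at ωB97M-V/def2-TZVP//B3LYP-D3(BJ)/def2-SVP in the gas phase of path 1 and that of path 2 lie 0.9 kcal/mol apart, which counts as about the same. On the choice of a path, path 2 and path 1 lie too close to name a winner.

What do the two saddle points look like, then? The transition state of each path has its reacting atoms in a ring of five atoms, and each has the carbonyl group on C2 s-trans. Bond orders are Wiberg bond orders in the IAO basis and charges are IAO charges, at B3LYP-D3(BJ)/def2-SVP. How far have the new bonds come? The transition state is early in both paths. Path 2 shows 2.26 Å for C2-C4 and 2.20 Å for N8-C5 at the transition state of path 2. Path 1 comes to 2.24 Å for C2-C5 and 2.27 Å for N8-C4 at the transition state of path 1.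

Do the ends of the diazo unit carry different charge on the two paths? At the carbon end, the charge on C2 at the transition state of path 2, -0.17 e, and that at the transition state of path 1, -0.18 e, are about the same. At the nitrogen end, the charge on N8 at the transition state of path 2, -0.07 e, is more negative than that at the transition state of path 1, -0.03 e.

What lies on the far side of each barrier? The reaction energy in electronic energy between the separate, relaxed molecules of the two sides at ωB97M-V/def2-TZVP//B3LYP-D3(BJ)/def2-SVP in the gas phase on path 2, -50.2 kcal/mol, and that on path 1, -49.3 kcal/mol, are about the same.

One question remains: how far does the comparison hang on the method? The barrier in electronic energy above the separated molecules at B3LYP-D3(BJ)/def2-SVP in the gas phase on path 2, 15.6 kcal/mol, and that on path 1, 16.6 kcal/mol, are about the same.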